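The step is drawn here: `[Cu:5]<-1(<-[CH:4](Cc2cc(OC)c(OCc3cn(Cc4ccccc4)nn3)cc2)=[CH2:1]1)(<-[C:3]1N(C(C)C)C=CN1C(C)C)[B:2]1OCCO1>>[Cu:5]([C@@H:4](Cc1cc(c(OCc2nnn(Cc3ccccc3)c2)cc1)OC)[CH2:1][B:2]1OCCO1)<-[C:3]1N(C(C)C)C=CN1C(C)C`

Read from the far end, the drawing starts at a benzyl group on a nitrogen of a triazole ring. A carbon of that ring carries a methylene, which leads to an ether oxygen on a benzene ring. A methoxy group sits beside that ether oxygen, and opposite it a further methylene leads to C4. C4 is bonded to the terminal carbon C1, and this pair of alkene carbons faces Cu5. An arrow in the drawing marks a ligand atom that lends electrons to the metal, and arrows from neighbouring carbons stand for one side-on hold. At the start Cu5 carries a diisopropyl imidazolylidene carbene and a boryl group. C3 lies between the ring nitrogens of the carbene, each with its isopropyl group, and B2 closes a ring through its oxygens and an ethane bridge. By the drawing, C1-B2 forms, and Cu5-B2 and Cu5-C1 break. What happens here is the shift of a boryl group from copper to the end carbon of a bound alkene. In the end structure, C4 is a defined stereocentre carrying Cu5, C1 and the methylene, while C1 carries B2.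

The neural network potential OrbMol v2 yielded the energies and structures. Which electronic state did the calculation assume? The complex was taken as a singlet throughout. OrbMol v2 aims to copy ωB97M-V/def2-TZVPD; a small network trained at that level on similar steps corrected geometries and energies alike. What comes before the alkene complex in the catalytic sequence? This is one step of the cycle, from a complex treated as formed. Was the opposite placement of metal and boron on the alkene also followed? The direction of addition was set by the drawing and not found by the calculation, and the direction with Cu5 on C1 is not told here.

What happens to the contacts of Cu5 as the boryl group travels? Cu5-B2 runs from 2.05 Å in the starting form to 2.06 Å at the top of the barrier. Cu5-C1 runs from 2.08 Å through 1.98 Å at the top of the barrier to 2.90 Å. Cu5-C4 runs from 2.17 Å in the starting form to 2.02 Å at the top of the barrier and to 1.95 Å in the final form. Cu5-C3 passes from 1.99 Å in the starting form to 1.91 Å at the top of the barrier and to 1.94 Å in the final form. The alkene carbons themselves come next. In the starting form C4-C1 is 1.37 Å, at the top of the barrier 1.48 Å, in the final form 1.56 Å. The new contact to boron completes the picture. The saddle-point length of C1-B2 is left out, as the method fixes it less well. In the final form C1-B2 measures 1.55 Å.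

Barriers start from the starting form, as gas-phase electronic energy. The energy profile holds a climb of 14.7 kcal/mol to the saddle point and 37.2 kcal/mol for the reverse step. The path began from a single starting conformer. The second minimum sits 22.5 kcal/mol below the first.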